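What the forecaster could see in this case was the drawn reaction, the bonds that change, the level of theory and the medium; what it could not see was any number of the calculation. The step is drawn as `CO[CH:6]=[CH2:1].C[CH2:2][CH2:7][NH2:9]>>[NH:9]=[CH2:7].CO[CH:6]([CH3:1])[CH2:2]C`. Here partner A is `C[CH2:2][CH2:7][NH2:9]`, which bears C2, C7, H9 and N9, and partner B is `[CH2:1]=[CH:6]OC`, which bears C1 and C6. In partner A, N9 carries H9 and is bonded to C7, C7 is bonded to C2, and C2 carries a methyl group. In partner B, C6 carries the methoxy group and is doubly bonded to the terminal carbon C1. Two bonds form, H9-C1 and C2-C6. Two bonds break, N9-H9 and C7-C2. C7-N9 rises to a double bond, and C6-C1 drops to a single bond. The six atoms H9, N9, C7, C2, C6 and C1 form the ring of the transition state. The products as drawn are `C=N` and `CCC(C)OC`.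

From these structures the forecaster reasoned that the cleavage of an unactivated carbon-carbon sigma bond would be the heart of the step. The forecaster expected no real help from the substituents. The fragment carried over to C6 should have no radical or anionic stabilization, and the methyl on C2 should offer only a small one. The forecaster reasoned that breaking an ordinary primary carbon-carbon bond in a cyclic array would be intrinsically costly. That cost should fix its figure for the barrier. The forecaster reasoned that the strong C7-C2 bond would need deep stretching at the saddle point. The forecaster concluded that the transition state would be late. It pictured C2-C6 as already rather short for a forming bond, and it pictured H9-C1 as advanced.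

The calculation takes up these questions one at a time. The path runs in one stage. Energies are given in electronic energy at ωB97M-V/def2-TZVP//B3LYP-D3(BJ)/def2-SVP in the gas phase, unless something else is named, and a barrier is counted from the separated molecules. Between the two sides of the step the calculation has a reaction energy in electronic energy between the separate, relaxed molecules of the two sides at ωB97M-V/def2-TZVP//B3LYP-D3(BJ)/def2-SVP in the gas phase that comes to -0.7 kcal/mol. For the climb to the saddle point, keeping the structures of the saddle point and of the minima on both sides as B3LYP-D3(BJ)/def2-SVP gave them, the barrier in electronic energy above the separated molecules in the gas phase is 86.6 kcal/mol at B3LYP-D3(BJ)/def2-SVP, 96.9 kcal/mol at M06-2X/def2-TZVP and 97.6 kcal/mol at ωB97M-V/def2-TZVP. The blind forecast of 60.0 kcal/mol for the barrier in electronic energy above the separated molecules at ωB97M-V/def2-TZVP//B3LYP-D3(BJ)/def2-SVP in the gas phase was 37.6 kcal/mol too low.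

For the price of bringing each partner to its saddle-point geometry, the electronic distortion energy of partner B at B3LYP-D3(BJ)/def2-SVP in the gas phase, 19.7 kcal/mol, is smaller than that of partner A, 108.4 kcal/mol. Set beside these costs, the distorted pair has an electronic interaction energy of -41.6 kcal/mol between the two distorted partners at the transition state at B3LYP-D3(BJ)/def2-SVP in the gas phase. On the frontier orbitals of the separate partners, the gap from the HOMO of partner A to the LUMO of partner B at B3LYP-D3(BJ)/def2-SVP, 7.0 eV, is smaller than the gap from the HOMO of partner B to the LUMO of partner A at B3LYP-D3(BJ)/def2-SVP, 7.6 eV. The bond orders are of Wiberg's kind, in the IAO basis and the charges are IAO charges, at B3LYP-D3(BJ)/def2-SVP. Between the two partners, partner A has taken up 0.11 e of charge at the transition state, and partner B has given up 0.11 e of charge at the transition state.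

Now the geometry of the ring. Two lengths frame the hydrogen transfer to carbon: H9-C1 measuring 1.10 Å at the product end of the path and H9-C1 measuring 1.26 Å at the transition state. The forecast of 1.45 Å for H9-C1 was 0.19 Å too long. For the carbon-carbon bond being made, the matching pair is C2-C6 measuring 1.53 Å at the product end of the path and C2-C6 measuring 2.55 Å at the transition state. The forecast of 2.20 Å for C2-C6 was 0.35 Å too short. On the side of the bonds that break, the calculation has N9-H9 measuring 1.02 Å at the reactant end of the path and N9-H9 measuring 1.43 Å at the transition state. The carbon-carbon bond of that side comes with C7-C2 measuring 1.53 Å at the reactant end of the path and C7-C2 measuring 2.28 Å at the transition state.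

Lengths alone leave open how much of each bond remains, and for that the text turns to bond orders. Among the forming bonds, the bond order of C2-C6 at the transition state, 0.33, is smaller than that of H9-C1, 0.57. Among the breaking bonds, the bond order of N9-H9 at the transition state, 0.33, is smaller than that of C7-C2, 0.41. The two remaining bonds of the ring appear as C7-N9 with a bond order of 1.56 at the transition state and C6-C1 with a bond order of 1.28.

How far has each bond come on its way? H9-C1 has covered 59% of the way to its product bond order, and C2-C6 has covered 33% of the way to its product bond order. On the breaking side, N9-H9 has covered 65% of the way to its product bond order, and C7-C2 has covered 60% of the way to its product bond order. On average the four forming and breaking bonds stand at 54% of their change in bond order. As for the place of the saddle point along the path, the blind forecast that the transition state would be late does not hold: the saddle point is central.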